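Take the drawing in front of you and read the groups off it. The left partner is `C/[N+:4]([O-:9])=[CH:6]/c1ccccc1Cl`. N4 carries a methyl group and a formal positive charge, O9 sits on N4 with a formal negative charge, and C6, double-bonded to N4, carries one hydrogen and a phenyl ring with a chlorine in the ortho position. The second partner is `C[C:2]#[C:7]C(F)(F)F`. Its triple bond joins C2, which carries a methyl group, to C7, which carries a trifluoromethyl group. Now look at the right side of the arrow: `C[N:4]1[O:9][C:2](C)=[C:7](C(F)(F)F)[C@@H:6]1c1ccccc1Cl`. You can see a five-membered ring there, made of nitrogen, oxygen and three carbons, and both formal charges are gone from the drawing.

As drawn, from left to right, this step is a 1,3-dipolar cycloaddition of a nitrone to an alkyne.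

You can read the bonds off the drawing as well. Two bonds form, C6-C7 and O9-C2, so the methyl-bearing carbon C2 ends up on oxygen and the trifluoromethyl-bearing carbon C7 ends up on C6. C6-N4 drops to a single bond, and C7-C2 drops from a triple bond to a double bond. N4-O9 is drawn as a single bond on both sides of the arrow. C6 becomes a stereocentre, with its hydrogen, its aryl ring, N4 and C7 around it.

You need two conventions for the numbers. The level is B3LYP-D3(BJ)/def2-SVP in the gas phase, the energies are given in electronic energy and a barrier is counted from the complex of the two partners, unless something else is named. By bond order is meant the Wiberg bond order in the IAO basis, by charge the IAO charge.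

Now walk along the path from the reactant end. Keep your eye on two pairs of atoms, C6 with C7 and O9 with C2. 26% of the way along the stretch of the path in which the bonds change, the electronic energy at B3LYP-D3(BJ)/def2-SVP in the gas phase lies 14.6 kcal/mol above the complex of the two partners; C6-C7 measures 2.46 Å (bond order 0.13), O9-C2 measures 2.24 Å (0.17).

Where on this way does the transition state lie? The transition state lies at 43% of the stretch of the path in which the bonds change. And how high is it? In the calculation the climb comes to a barrier of 17.1 kcal/mol above the complex of the two partners, in electronic energy at B3LYP-D3(BJ)/def2-SVP in the gas phase. Beside it stands a barrier of 18.4 kcal/mol above the complex of the two partners, in electronic energy at ωB97M-V/def2-TZVP//B3LYP-D3(BJ)/def2-SVP in the gas phase. How far have the bond changes come at that saddle point? Judged by how far the bond changes have come at the transition state, 31% on average (under 40% early, over 60% late), the transition state is early; the per cent of the stretch says where it lies on the way, which is another measure. The path has a single stage.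

Go on along the path and return to C6, C7, O9 and C2. 51% of the way along the stretch of the path in which the bonds change, the electronic energy at B3LYP-D3(BJ)/def2-SVP in the gas phase lies 16.5 kcal/mol above the complex of the two partners; C6-C7 measures 2.17 Å (bond order 0.39), O9-C2 measures 1.96 Å (0.43). At 51% of that stretch the path is not yet at its end: the energy there lies 55.7 kcal/mol above the minimum at the product end of the path. The calculation finds a -39.2 kcal/mol reaction energy between the minima at the two ends of the path, in electronic energy at B3LYP-D3(BJ)/def2-SVP in the gas phase.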